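The methyl member: `C[Si](C)(C)[N:1]=[N+:5]=[N-:3].C[C:2]#[CH:4]>>C[Si](C)(C)[n:1]1[n:5][n:3][c:2](C)[cH:4]1`

The methoxy member: `C[Si](C)(C)[N:1]=[N+:5]=[N-:3].CO[C:2]#[CH:4]>>CO[c:2]1[n:3][n:5][n:1]([Si](C)(C)C)[cH:4]1`

Taken from left to right as drawn, the one reaction is a 1,3-dipolar cycloaddition of an azide to an alkyne and so is the other.

The single change between the two structures is the group on C2: the methyl member carries a methyl group there, and the methoxy member carries a methoxy group, attached through its oxygen. On the left-hand side of each reaction stand two separate molecules. One is the same trimethylsilyl azide in both, with the silicon on N1 and the nitrogen chain running N1, N5, N3. The other is a terminal alkyne, with hydrogen on C4 and the varied group on C2. On the right-hand side of each stands one molecule, a ring of five atoms running N1, N5, N3, C2, C4. Two bonds are new on the right-hand side: N1-C4 and N3-C2. N1-N5 and N5-N3, drawn double on the left-hand side, are ring bonds on the right-hand side. C4-C2, drawn triple on the left-hand side, is a ring bond there too. The formal charges on N5 and N3 are gone. On both sides the varied group is bonded directly to C2, an atom whose bonds change. In the ring, C2 has N3 and C4 as neighbours.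

Reaction energies are ranked with their signs, the more negative being the lower, and not ranked at 1.0 kcal/mol or less apart; the four reaction energies are computed at B3LYP-D3(BJ)/def2-SVP for the gas phase; the same structures, optimised at B3LYP-D3(BJ)/def2-SVP, are used for both kinds of energy, and the harmonic frequencies come from that level; a reaction energy is, for both members, the difference between the separate, relaxed molecules of the two sides, left-hand side subtracted from right-hand side; each free energy is that of ideal gases at 1 atm and 298.15 K; where two molecules become one, the free motion of two is traded for vibration in one, and the entropy so lost puts the reaction energy in free energy above the electronic one.

For the reaction energy in electronic energy the calculation returns -66.1 kcal/mol for the methyl member and -74.8 kcal/mol for the methoxy member; the two differ by 8.7 kcal/mol, with the methoxy member the lower.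

In free energy the reaction energy of the methyl member is -49.2 kcal/mol and that of the methoxy member -56.7 kcal/mol; the difference comes to 7.5 kcal/mol, and the lower value belongs to the methoxy member.

Subtracting the methyl member's reaction energy from the methoxy member's gives the energy of a formal exchange: the methoxy member's reaction forwards, the methyl member's backwards.

The step from electronic energy to free energy changes the reaction energy of the methyl member by +16.9 kcal/mol and that of the methoxy member by +18.1 kcal/mol; that takes the difference from -8.7 kcal/mol to -7.5 kcal/mol: a change of 1.2 kcal/mol.

From 327 reactions of this class 420 pairs were formed and counted: a reaction energy shifts by 18.2 kcal/mol in the median, a difference by 0.4 kcal/mol (sizes only); eight in ten differences change by 0.8 kcal/mol at most; a lower member can be named in electronic energy in 264 pairs: in free energy the same member is lower in 225, the other in none, and the call is too close in 39; that count includes this pair.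

If the pair is a new one of this class, carry the difference in electronic energy over unchanged; eight times out of ten the difference in free energy lies within 0.8 kcal/mol of that; in 225 of the 264 ranked pairs the lower member stays the same; for a single reaction energy the median shift is 18.2 kcal/mol, two times the difference's 0.4 kcal/mol or more; the counts compare one setting with the other and give no verdict on the harmonic treatment.

Held against that rule, this pair's difference changes by 1.2 kcal/mol, outside the rule's 0.8 kcal/mol; in electronic energy as in free energy, the lower reaction energy belongs to the methoxy member.

How often such an estimate holds was counted on some computed cases of the class; for further cases it may hold less often.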